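Student: When somebody quotes a barrier for this rearrangement, how far does the number depend on the level that produced it?

Tutor: Let us start with the molecule, `C/[CH:11]=[CH:9]/[CH2:8][O:10][c:3]1[cH:13][cH:6][c:7](C(F)F)[cH:5][cH:1]1`. A benzene ring carries an ether oxygen, O10, on C3, and a difluoromethyl group on C7, the ring carbon opposite C3. O10 is bonded to the methylene carbon C8, C8 to C9, and C9 is joined by a double bond to C11, which bears a methyl group. C13 is a ring carbon next to C3 and carries a hydrogen. In the product, `C[C@H:11]([CH:9]=[CH2:8])[C@H:13]1[C:3](=[O:10])[CH:1]=[CH:5][C:7](C(F)F)=[CH:6]1`, C11 is attached to C13, and C8 is the end of a vinyl group. Reading one drawing against the other, C13-C11 forms and O10-C8 breaks. C3-O10 rises to a double bond, and so does C8-C9, while C9-C11 drops to a single bond. C13 keeps its hydrogen and now has four single bonds, so the six-membered carbon ring is drawn as a cyclohexadienone. At the saddle point the reacting atoms make up a chair.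

The saddle point and the minima on both sides were optimised at B3LYP-D3(BJ)/def2-SVP; each further level is a single point on those structures. That leaves three questions. How high is the barrier at each level? What does the reaction energy come to? By how much does each of the other levels differ from the geometry's own?

One convention comes before any energy: barriers are counted from the reactant at its lowest located minimum; unless something else is named they are given in electronic energy, in the gas phase, at B3LYP-D3(BJ)/def2-SVP. For the climb from the ether to the chair saddle point, the barrier in electronic energy above the reactant at its lowest located minimum in the gas phase, always with the saddle point and the minima on both sides as optimised at B3LYP-D3(BJ)/def2-SVP, comes to 34.1 kcal/mol at B3LYP-D3(BJ)/def2-SVP, 32.5 kcal/mol at B3LYP-D3(BJ)/6-31G(d), 42.2 kcal/mol at M06-2X/6-31G(d) and 39.9 kcal/mol at ωB97X-D/def2-TZVP.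

Now the two sides of the step. The geometry's own level yields a reaction energy of 14.1 kcal/mol in electronic energy between the separate, relaxed molecules of the two sides at B3LYP-D3(BJ)/def2-SVP in the gas phase. With the other basis set comes a reaction energy of 13.5 kcal/mol in electronic energy between the separate, relaxed molecules of the two sides at B3LYP-D3(BJ)/6-31G(d)//B3LYP-D3(BJ)/def2-SVP in the gas phase. Next stands a reaction energy of 15.8 kcal/mol in electronic energy between the separate, relaxed molecules of the two sides at M06-2X/6-31G(d)//B3LYP-D3(BJ)/def2-SVP in the gas phase. The remaining single point has a reaction energy of 11.2 kcal/mol in electronic energy between the separate, relaxed molecules of the two sides at ωB97X-D/def2-TZVP//B3LYP-D3(BJ)/def2-SVP in the gas phase.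

The shifts of the barrier come in the same order of levels. Going from B3LYP-D3(BJ)/def2-SVP to B3LYP-D3(BJ)/6-31G(d)//B3LYP-D3(BJ)/def2-SVP, in electronic energy in the gas phase, lowers the barrier, counted from the reactant at its lowest located minimum, by 1.6 kcal/mol. Going from B3LYP-D3(BJ)/def2-SVP to M06-2X/6-31G(d)//B3LYP-D3(BJ)/def2-SVP, in electronic energy in the gas phase, raises the barrier, counted from the reactant at its lowest located minimum, by 8.1 kcal/mol. Going from B3LYP-D3(BJ)/def2-SVP to ωB97X-D/def2-TZVP//B3LYP-D3(BJ)/def2-SVP, in electronic energy in the gas phase, raises the barrier, counted from the reactant at its lowest located minimum, by 5.9 kcal/mol.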